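In `CC(C)C[C:6]([C-:7](C(F)(F)F)[N+:4](C)=[CH2:2])=[O:5]>>CC(C)C[C:6]1=[C:7](C(F)(F)F)[N:4](C)[CH2:2][O:5]1` the one bond to be made is C2-O5, and no bond is broken. As drawn, from left to right, this step is a ring closure of an acyl azomethine ylide to a 4-oxazoline. The reactant `[CH2:2]=[N+:4](C)[C-:7]([C:6](=[O:5])CC(C)C)C(F)(F)F` carries a formal positive charge on N4 and a formal negative charge on C7, and these two atoms are bonded to each other. N4 also bears a methyl group and is joined by a double bond to the methylene carbon C2. C7 also bears the trifluoromethyl group and the carbonyl carbon C6, which is double-bonded to O5 and carries an isobutyl group. The open chain running through N4, C7 and C6 has C2 at one end and O5 at the other, and these two ends are the atoms that join. In the same step N4-C2 drops to a single bond, C6-O5 drops to a single bond, and C7-C6 rises to a double bond. The product `CC(C)C[C:6]1=[C:7](C(F)(F)F)[N:4](C)[CH2:2][O:5]1` has a new five-membered ring of O5, C2, N4, C7 and C6 and holds no formal charge; C2 now bears both N4 and O5 through single bonds. The geometries come from B3LYP-D3(BJ)/def2-SVP; the barriers, electronic energies in the gas phase, count from the reactant at its lowest located minimum. -0.6 kcal/mol: by so much this step's barrier moves from B3LYP/def2-SVP, 4.2 kcal/mol, to B3LYP-D3(BJ)/def2-SVP, 3.6 kcal/mol. The moves of 55 steps computed alike in its class have the median -0.1 kcal/mol; eight of ten are found in the span from -0.8 kcal/mol to +0.4 kcal/mol: this step lies inside that span. The class's median move, -0.1 kcal/mol, is slight, and the allowance is what counts; take the barrier at B3LYP/def2-SVP of a next step computed alike and add the median of its class; the barrier at B3LYP-D3(BJ)/def2-SVP should lie within 0.7 kcal/mol of that: among the steps counted the allowance covered eight of ten or more. With nothing added this step's barriers at B3LYP/def2-SVP and at B3LYP-D3(BJ)/def2-SVP lie 0.6 kcal/mol apart; adding the median gives 4.1 kcal/mol and leaves 0.5 kcal/mol: within the allowance. This step belongs to the 55 steps counted.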